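`C1CC1[N+:2](=[CH2:3])[O-:4].C[C:9]#[C:1]c1cccnc1`

Start with the ring of five atoms in which the bonds change, N2, C3, C9, C1 and O4, and find them in the reaction as drawn: `C1CC1[N+:2](=[CH2:3])[O-:4].C[C:9]#[C:1]c1cccnc1>>C[C:9]1=[C:1](c2cccnc2)[O:4][N:2](C2CC2)[CH2:3]1`. As drawn, from left to right, this step is a 1,3-dipolar cycloaddition of a nitrone to an alkyne. Partner A is `[CH2:3]=[N+:2]([O-:4])C1CC1`, which bears N2, C3 and O4, and partner B is `C[C:9]#[C:1]c1cccnc1`, which bears C1 and C9.

What do you have to make? Two bonds form, C3-C9 and O4-C1. C3-N2 drops to a single bond, and the triple bond C9-C1 ends up as a double bond inside the new ring. What sits on the reacting atoms? C3 is a methylene end, N2 carries the cyclopropyl group and a formal positive charge, and O4 carries the formal negative charge. On the other partner, C9 bears a methyl group and C1 bears the pyridine ring. You can read all of this off the drawing. The drawing leaves two questions open: does the path run through one stage or several, and which partner gives electrons to which?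

Take the first question. The path has a single stage. Now look at the saddle point, which has a single imaginary frequency of 391i cm-1. The optimised structure has C3-C9 at 2.09 Å and O4-C1 at 2.26 Å at the transition state. Compare the finished ring, with C3-C9 at 1.51 Å at the product end of the path and O4-C1 at 1.38 Å.

Which of the two new bonds has come further? Here, by bond order is meant the Wiberg bond order in the IAO basis, by charge the IAO charge, at B3LYP-D3(BJ)/def2-SVP. C3-C9 has made 39% of its change in bond order at the transition state, and O4-C1 has made 24% of its change in bond order. Along the path O4-C1 lags behind C3-C9. And the bonds drawn in the two partners? The calculation has C3-N2 with a bond order of 1.35 at the transition state, C9-C1 with a bond order of 2.36 and N2-O4 with a bond order of 1.25. Where does that place the saddle point on the path? The transition state is early.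

Back to the electrons. Look at the frontier orbitals: the gap from the HOMO of partner A to the LUMO of partner B at B3LYP-D3(BJ)/def2-SVP, 4.9 eV, is smaller than the gap from the HOMO of partner B to the LUMO of partner A at B3LYP-D3(BJ)/def2-SVP, 5.8 eV. Now the charge of the two partners: partner A has given up 0.04 e of charge at the transition state, and partner B has taken up 0.04 e of charge at the transition state.

How high is the barrier, then? For the energies, unless something else is named, barriers are counted from the complex of the two partners and given in electronic energy, in the gas phase, at ωB97M-V/def2-TZVP//B3LYP-D3(BJ)/def2-SVP. The calculation gives a 20.5 kcal/mol barrier at ωB97M-V/def2-TZVP//B3LYP-D3(BJ)/def2-SVP in the gas phase, in electronic energy, above the complex of the two partners. What does it cost to bend each partner into shape? Here, the electronic distortion energy of partner A at B3LYP-D3(BJ)/def2-SVP in the gas phase, 12.7 kcal/mol, and that of partner B, 12.0 kcal/mol, are about the same. And the attraction between the distorted partners? In the calculation, the 12.7 kcal/mol of electronic energy to distort partner A, the 12.0 kcal/mol of electronic energy to distort partner B and the electronic interaction energy of -15.4 kcal/mol between them add up to the barrier of 9.3 kcal/mol in electronic energy above the separated molecules at B3LYP-D3(BJ)/def2-SVP in the gas phase. Where does the step end? You arrive at a reaction energy of -40.1 kcal/mol at ωB97M-V/def2-TZVP//B3LYP-D3(BJ)/def2-SVP in the gas phase, in electronic energy, between the minima at the two ends of the path.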